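I read the drawing first: `CN(C)C(=O)[CH:7]=[N+:2]=[N-:3].CCOC[C:5]#[CH:1]>>CCOC[C:5]1=[CH:1][N:3]=[N:2][C@H:7]1C(=O)N(C)C`. C7 carries one hydrogen and the dimethylamide group. It is bonded to N2, and N2 to N3. On the other partner, C1 is the terminal alkyne carbon and keeps its hydrogen. C5 is the internal alkyne carbon and carries the methylene of the ethyl ether.

As drawn, from left to right, this step is a 1,3-dipolar cycloaddition of a diazo compound to an alkyne.

Two bonds form: C7-C5 and N3-C1. So a ring closes, and I count five atoms in it: C7, N2, N3, C1 and C5. C7-N2 drops to a single bond, and C1-C5 drops from a triple to a double bond. C7 keeps its hydrogen and the amide group, so it ends up tetrahedral. In the transition state, the amide carbonyl group is s-trans to the reacting C7-N2 bond.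

What height should I look for? The forecaster reasoned that the amide group would pull electron density out of the diazo unit. The dipole should then be less nucleophilic at carbon, and that should raise the barrier over a plain diazo compound. The forecaster argued that joining C7 to the substituted carbon C5 would add a further cost. For the whole step, the forecaster reasoned that two pi bonds would be traded for two sigma bonds. It expected the lost conjugation between the amide and C7 to temper the gain, and it expected the step to stay downhill.

Now I need a number, and I fix the convention first. Unless something else is named, barriers are counted from the separated molecules and given in electronic energy, in the gas phase, at ωB97M-V/def2-TZVP//B3LYP-D3(BJ)/def2-SVP.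

The calculation comes to a 19.0 kcal/mol barrier above the separated molecules, in electronic energy at ωB97M-V/def2-TZVP//B3LYP-D3(BJ)/def2-SVP in the gas phase. The blind forecast of 19.0 kcal/mol for the barrier in electronic energy above the separated molecules at ωB97M-V/def2-TZVP//B3LYP-D3(BJ)/def2-SVP in the gas phase is exactly the calculated value and counts as a hit.

I move the zero next, to the two partners lying in contact. That start gives a 21.7 kcal/mol barrier above the complex of the two partners, in electronic energy at ωB97M-V/def2-TZVP//B3LYP-D3(BJ)/def2-SVP in the gas phase.

Then I keep the structures and change the method. One set of structures, the saddle point and the minima on both sides as optimised at B3LYP-D3(BJ)/def2-SVP, gives a barrier in electronic energy above the separated molecules in the gas phase of 12.6 kcal/mol at B3LYP-D3(BJ)/def2-SVP, 11.2 kcal/mol at B3LYP-D3(BJ)/6-31G(d), 21.3 kcal/mol at M06-2X/def2-TZVP, 17.1 kcal/mol at PBE0-D3(BJ)/def2-TZVP and 19.0 kcal/mol at ωB97M-V/def2-TZVP.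

I take the shifts in turn. In electronic energy in the gas phase, the change from B3LYP-D3(BJ)/def2-SVP to B3LYP-D3(BJ)/6-31G(d)//B3LYP-D3(BJ)/def2-SVP lowers the barrier, counted from the separated molecules, by 1.4 kcal/mol. Next, in electronic energy in the gas phase, the change from B3LYP-D3(BJ)/def2-SVP to PBE0-D3(BJ)/def2-TZVP//B3LYP-D3(BJ)/def2-SVP raises the barrier, counted from the separated molecules, by 4.5 kcal/mol. And then, in electronic energy in the gas phase, the change from B3LYP-D3(BJ)/def2-SVP to M06-2X/def2-TZVP//B3LYP-D3(BJ)/def2-SVP raises the barrier, counted from the separated molecules, by 8.7 kcal/mol.

Last, I ask where the step leads. The path carries a reaction energy of -48.2 kcal/mol between the minima at the two ends of the path, in electronic energy at ωB97M-V/def2-TZVP//B3LYP-D3(BJ)/def2-SVP in the gas phase. The same path also carries a reaction energy of -44.9 kcal/mol between the minima at the two ends of the path, in electronic energy at B3LYP-D3(BJ)/def2-SVP in the gas phase. The two sides carry a reaction energy of -52.5 kcal/mol between the separate, relaxed molecules of the two sides, in electronic energy at ωB97M-V/def2-TZVP//B3LYP-D3(BJ)/def2-SVP in the gas phase. The blind forecast of -36.0 kcal/mol for the reaction energy in electronic energy between the separate, relaxed molecules of the two sides at ωB97M-V/def2-TZVP//B3LYP-D3(BJ)/def2-SVP in the gas phase lies 16.5 kcal/mol over the calculated value.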